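How high is the barrier that carries this palladium complex from one arrangement of its groups to the next? The step is drawn here: `[Pd+:1]([c:4]1c(sc2ccccc21)-c1nn2c(nnc2COc2ccc(C)cc2)s1)(<-[P:6](C(C)C)(C(C)C)C(C)C)<-[OH:2][B-:3](O)(O)[c:5]1ccc(cc1)F>>[Pd:1]([c:5]1ccc(cc1)F)(<-[OH:2][B:3](O)O)([c:4]1c(-c2nn3c(nnc3s2)COc2ccc(cc2)C)sc2ccccc21)<-[P:6](C(C)C)(C(C)C)C(C)C`. The neural network potential OrbMol v2 provided energies and structures. In the left-hand structure Pd1 bears a formal positive charge and B3 a formal negative charge; in the right-hand structure neither atom bears a charge. C4 is a carbon of the thiophene ring of a benzothiophene, and it stays on Pd1 across the whole step. The neighbouring thiophene carbon holds a fused pair of rings, a thiadiazole and a triazole, and the triazole in turn holds a methylene group linked through oxygen to a methylphenyl ring. This arm stays untouched by the step. B3 holds O2 and a pair of further hydroxyl groups, and in the left-hand structure it also holds C5, a ring carbon of a para-fluorophenyl group. O2 is a hydroxyl oxygen bonded to B3, and its arrow runs to Pd1, which receives both electrons from it. In the right-hand structure B3 holds only oxygen atoms, and O2 still donates to Pd1. The step is the transmetalation of an aryl boronate to palladium. Pd1 carries triisopropylphosphine through P6. At the start C5 is bound to B3 and already reaches the fourth site on Pd1. C5 leaves B3 for Pd1.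

The drawing leaves the shape open. How far has C5 travelled at the saddle point, and how much of its tie to B3 survives there? Does O2 stay on Pd1 and on B3 through the step? Which atoms face each other across Pd1 at the saddle point, and how does the angle between the carbons on palladium move? Pd1-C5 is 2.31 Å at the start, 2.15 Å in the transition state and 2.04 Å at the end. At the start C5-B3 is 1.66 Å, at the saddle point 2.01 Å. Pd1-O2 is 2.11 Å at the start and 2.14 Å at the saddle. B3-O2 goes from 1.54 Å at the start to 1.46 Å in the transition structure and to 1.39 Å at the end. At the saddle point the four atoms on Pd1 pair off, C5 across from P6 and O2 across from C4. The angle P6-Pd1-C5 passes from 179° at the saddle to 177° at the end. The angle C4-Pd1-C5 moves from 101° at the start to 88° at the transition state and to 83° at the end. The potential approximates ωB97M-V/def2-TZVPD. How much energy separates the start, the saddle point and the end? The scale is gas-phase electronic energy, from the starting minimum. The step passes through a saddle point 10.7 kcal/mol above the start. The path began from one initial conformer. The end faces a return barrier of 12.5 kcal/mol. The step ends 1.8 kcal/mol below its start. No further arrangement of the groups round palladium was computed.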